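Methyl groups and a pyridine ring sit at the reacting atoms of the imine, and a hydroxyl group sits at the reacting carbon of the alcohol: `[CH3:1][OH:3].C[C:6](C)=[N:9]c1cccnc1>>[CH2:1]=[O:3].C[CH:6](C)[NH:9]c1cccnc1`. The step drawn here, read from left to right, is an uncatalysed transfer of two hydrogens from an alcohol to an imine.

What does the alcohol bring? The alcohol is methanol, `[CH3:1][OH:3]`. C1 bears H1, two further hydrogens and O3, and O3 bears H3. Of these four hydrogens, H1 on carbon and H3 on oxygen are the two that react. The other two stay on C1 throughout.

What does the imine bring? In `C[C:6](C)=[N:9]c1cccnc1`, C6 bears two methyl groups and a double bond to N9. N9 bears the pyridine ring, joined through a ring carbon. That ring has six atoms, one of them nitrogen. One further ring carbon stands between the carbon that bears N9 and the ring nitrogen, which takes no part in the bond changes. As drawn, neither C6 nor N9 carries a hydrogen.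

Which bonds to hydrogen change? Two bonds break, H1-C1 and O3-H3, and two form, H1-C6 and H3-N9. H1 passes from carbon to carbon. H3 passes from oxygen to nitrogen.

What is new in the products? C1-O3 rises to a double bond, and this gives formaldehyde, `[CH2:1]=[O:3]`. C6-N9 drops to a single bond, and this gives the amine `C[CH:6](C)[NH:9]c1cccnc1`. In the amine, C6 now bears the former H1 beside its two methyl groups, and N9 now bears the former H3 beside the ring.

Electronic energies in the gas phase, barriers from the separated molecules; both levels on geometries from B3LYP-D3(BJ)/def2-SVP. Between B3LYP-D3(BJ)/def2-SVP and ωB97M-V/def2-TZVP this step's barrier moves by +11.4 kcal/mol: from 19.2 kcal/mol to 30.6 kcal/mol. Eight of ten of the 62 steps of its class computed alike show a move between +10.3 kcal/mol and +12.0 kcal/mol, with a median of +10.7 kcal/mol: this step lies inside that span. A next step of this class computed alike: its barrier at B3LYP-D3(BJ)/def2-SVP plus the class's median, give or take 1.3 kcal/mol, is what to expect at ωB97M-V/def2-TZVP: it held in eight of ten or more of these steps. On this step itself 19.2 kcal/mol with the median added gives 29.9 kcal/mol, 0.7 kcal/mol from the 30.6 kcal/mol at ωB97M-V/def2-TZVP: within that allowance; with nothing added the two barriers lie 11.4 kcal/mol apart; this step is one of the 62 steps counted.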